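Two bonds have to be made in `[CH:4]#[N+:7][NH-:6].C[C@H](C(F)(F)F)[CH:9]=[O:1]>>C[C@H](C(F)(F)F)[C@@H:9]1[NH:6][N:7]=[CH:4][O:1]1`: C4-O1 and N6-C9. The step drawn here, read from left to right, is a 1,3-dipolar cycloaddition of a nitrile imine to a carbonyl group.

What does each partner bring? The nitrile imine `[CH:4]#[N+:7][NH-:6]` is a chain of three atoms. C4 carries one hydrogen and a triple bond to N7, N7 bears the formal positive charge, and N6 carries one hydrogen and the formal negative charge.

The aldehyde `C[C@@H]([CH:9]=[O:1])C(F)(F)F` brings the double bond between C9 and O1. C9 also carries a hydrogen and a stereogenic carbon, and that carbon bears a methyl group, a trifluoromethyl group and a hydrogen.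

What becomes of the multiple bonds? C4-N7 is a triple bond on the left and a double bond on the right. O1-C9 drops to a single bond.

What stands at the end? The product `C[C@@H]([C@@H:9]1[NH:6][N:7]=[CH:4][O:1]1)C(F)(F)F` is a five-membered ring, running C9, N6, N7, C4, O1, and it carries no formal charges. C9 is now a stereocentre in that ring, drawn as one configuration, with the side chain attached.

Every barrier here is an electronic energy at B3LYP-D3(BJ)/def2-SVP; a solvent model enters by single points alone, on the geometries optimised in the gas phase; each barrier stands above the separated molecules. This step's barrier stands at 3.4 kcal/mol in the gas phase and at 5.0 kcal/mol in a conductor-like polarizable continuum model of acetonitrile; that makes a shift of +1.6 kcal/mol. With 54 steps of this class counted, a median shift of +2.9 kcal/mol is found, and a span of +1.8 kcal/mol to +4.0 kcal/mol for eight of ten; this step, itself counted, lies below that span. Turning to a further step of this class, add 2.9 kcal/mol to the value in the gas phase, and the result estimates that step's barrier in the conductor-like model of acetonitrile; the margin that goes with the estimate is 1.1 kcal/mol, the span's greatest distance from the median; the margin takes up the spread of the shift: how near a continuum model comes to a real solvent is another matter. This step's barrier by the rule is 3.4 kcal/mol plus 2.9 kcal/mol, which is 6.3 kcal/mol; computed in the conductor-like model of acetonitrile, the barrier is 5.0 kcal/mol; the two lie 1.3 kcal/mol apart, outside the margin; with nothing added the gap would be 1.6 kcal/mol.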